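Bonds to sort out in `C[C:6](=O)[C:7](=O)[C:2](N)=[O:9]>>C[C:6](=O)[O:9][C:2](N)=[C:7]=O`: C6-O9 has to form and C7-C6 has to break. Its class: steps of two public data sets, computed anew, in which bonds between the same elements form, break and change their order in the same pattern.

The reactant is an open, neutral chain with three carbonyl carbons in a row. C6 is the carbonyl carbon of an acetyl group: it carries a methyl group and a doubly bound oxygen, and its third neighbour is C7. C7 is a ketone carbon with its own doubly bound oxygen, and it sits between C6 and C2, joined to each by a single bond. C2 is the carbonyl carbon of a primary amide: it carries the amino group and O9, and O9 is drawn as the doubly bound oxygen of that amide. Hydrogens stand on the methyl group and the amino group alone, and none of them takes part.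

All the change lies among four atoms: C6, C7, C2 and O9. C7-C6 breaks, so the acetyl group leaves C7. C6-O9 forms, so that acetyl group now sits on the amide oxygen. C7-C2 rises to a double bond, and C2-O9 drops to a single bond. At the saddle point, C6, C7, C2 and O9 form a ring of four atoms.

The product is an open-chain ketene. New in it are the ester link at O9 and the cumulated double bonds running from C2 through C7 to the oxygen of C7. C2 now bears the amino group and the acetate oxygen O9.

Counted from the minimum at the reactant end of the path: electronic energies, gas phase, geometries from B3LYP-D3(BJ)/def2-SVP throughout. -0.1 kcal/mol: by so much this step's barrier moves from M06-2X/def2-TZVP, 62.7 kcal/mol, to ωB97M-V/def2-TZVP, 62.6 kcal/mol. For that change the class's median is -0.4 kcal/mol over 241 steps computed alike; eight of ten lie between -1.3 kcal/mol and +0.7 kcal/mol; this step lies inside that span. A small median move, -0.4 kcal/mol: what counts on a next step of this class computed alike is the allowance, 1.1 kcal/mol around the barrier at M06-2X/def2-TZVP with the median added: it held in eight of ten or more of these steps. For this step the sum is 62.3 kcal/mol and the barrier at ωB97M-V/def2-TZVP 62.6 kcal/mol: 0.3 kcal/mol apart, within the allowance; taken as it is, the barrier at M06-2X/def2-TZVP misses that at ωB97M-V/def2-TZVP by 0.1 kcal/mol; this step is one of the 241 steps counted.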